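A: In `c1(cc2occ(C(=O)OCC)c2c(Cl)[c:9]1[O-:8])CN(C)C.[CH3:3][Cl:6]>>c1([c:9](c(CN(C)C)cc2occ(C(OCC)=O)c21)[O:8][CH3:3])Cl.[Cl-:6]` the bond O8-C3 has to form and the bond C3-Cl6 has to break. In the substrate O8 is bonded to the ring carbon C9 and carries the formal negative charge. C3 is the methyl carbon of the chloromethane. In the products O8 bears that methyl group, and the formal negative charge stands on Cl6, the chloride.

A: In kind, the step is a substitution of halide by an aryloxide.

B: How high is the barrier? Is there one number for it, or are there several? Which kind of energy and which zero belongs to each?

A: One convention for what comes: energies are gas-phase electronic energy, measured from the isolated molecules, unless noted. Both geometries and energies rest on a neural network potential named OrbMol v2. The step shows an 8.1 kcal/mol barrier, in electronic energy, above the isolated molecules. A single initial conformer lies behind the barrier.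

B: That is the bare electronic energy. What happens when we change the kind of energy, and which way does the number go?

A: The step then shows a 19.7 kcal/mol barrier, in free energy (298 K and 1 atm, low modes after Grimme), above the isolated molecules. The barrier counted from the separated molecules climbs by 11.6 kcal/mol once free energy is used instead of electronic energy.

B: What does that treatment of low modes do?

A: Each vibration's entropy is placed between that of a harmonic oscillator and that of a free rotor, the softer vibrations lying closer to the rotor, while zero-point energy and enthalpy stay harmonic.

B: Now the zero. Can the count begin at the minimum where the substrate and the chloromethane lie together?

A: Yes, and there this step shows a 17.6 kcal/mol barrier, in electronic energy, above the two partners' complex. The electronic barrier is 9.5 kcal/mol higher from the complex of the two partners than from the separate molecules.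

B: And with that zero in free energy?

A: Then the step shows an 18.8 kcal/mol barrier, in free energy, above the partners' complex. The potential aims to copy ωB97M-V with def2-TZVPD.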